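What is the barrier of the step `O=[CH:5][CH2:2][C@H:4]1CN1>>C1N[C:4]1=[CH2:2].O=[CH2:5]` in two kinds of calculation on one set of geometries, where does it stand among the steps of its class, and what is to be allowed for on a next step of that class?

This step is classed by the bonds that change in it: a carbon-hydrogen bond forms, a carbon-carbon bond breaks, a carbon-hydrogen bond breaks and a carbon-carbon single bond becomes a double bond; the other members are steps that start from one molecule, taken from two public data sets and computed anew, that share this pattern. Of a structure only the changing bonds, and which of them have an atom in common, decide on membership; 10 non-hydrogen atoms is the largest member's size.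

An aldehyde group and a three-membered ring flank the methylene carbon C2 of `O=[CH:5][CH2:2][C@H:4]1CN1`: C5 is the aldehyde carbon and C4 is a ring carbon. The ring holds two carbons and one nitrogen, and the nitrogen bears a hydrogen. C4 bears H4 and is drawn as a stereocentre. In the step, H4 passes from C4 to C5: the C4-H4 bond breaks and the C5-H4 bond forms. The C5-C2 bond breaks as well, and C2-C4 rises to a double bond. At the saddle point the reacting atoms C5, C2, C4 and H4 form a ring of four atoms. One molecule gives two. The products are `[CH2:2]=[C:4]1CN1`, whose C4 now bears no hydrogen and whose C2 is the methylene end of a new double bond outside the ring, and formaldehyde `[CH2:5]=O`, whose C5 bears the former H4 beside its own hydrogen.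

Electronic energies in the gas phase, barriers from the minimum at the reactant end of the path; both levels on geometries from B3LYP-D3(BJ)/def2-SVP. Between M06-2X/def2-TZVP and ωB97M-V/def2-TZVP this step's barrier moves by +0.4 kcal/mol: from 85.1 kcal/mol to 85.5 kcal/mol. The class's own record, 309 steps computed alike: a median move of +0.2 kcal/mol, eight of ten from -1.6 kcal/mol to +1.3 kcal/mol: this step lies inside that span. The class's median move is small, +0.2 kcal/mol, so it is the allowance that counts; for a next step of this class computed alike, add the class's median to its barrier at M06-2X/def2-TZVP and allow 1.8 kcal/mol either way for the barrier at ωB97M-V/def2-TZVP: in the class itself that held for eight of ten or more of the steps. This step's own barriers, 85.1 kcal/mol at M06-2X/def2-TZVP and 85.5 kcal/mol at ωB97M-V/def2-TZVP, differ by 0.4 kcal/mol; the sum with the median, 85.3 kcal/mol, is 0.2 kcal/mol off, within the allowance. The 309 steps counted include this step.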